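Start with the groups on the reacting atoms in `CC[C:5]#[N+:9][CH2-:4].CC(C)(Br)[CH:6]=[O:7]>>CC[C:5]1=[N:9][CH2:4][O:7][C@H:6]1C(C)(C)Br`. The step drawn here, read from left to right, is a 1,3-dipolar cycloaddition of a nitrile ylide to a carbonyl group. The ylide is a three-atom chain of C5, N9 and C4, with an ethyl group on C5. N9 carries the formal positive charge and is joined to C5 by a triple bond. C4 is a methylene end with two hydrogens and the formal negative charge. The other molecule is an aldehyde. Its carbonyl carbon C6 has one hydrogen and, as its neighbour, a carbon bearing two methyl groups and a bromine; O7 is the carbonyl oxygen. On the right stands one neutral molecule with a five-membered ring made of C5, N9, C4, O7 and C6. C5-C6 is a new carbon-carbon bond, joining the ethyl-bearing end of the ylide to the aldehyde carbon. C4-O7 is a new carbon-oxygen bond, joining the methylene end to the aldehyde oxygen. C6-O7 drops to a single bond. The carbon-nitrogen triple bond of the ylide is drawn as a double bond in the ring, and the formal charges are gone. C6 carries the bromine-bearing carbon as a ring substituent and is drawn as a stereocentre of one defined hand.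

The energies are electronic, in the gas phase; a reaction energy is the difference between the separate, relaxed molecules of the two sides; the geometries come from B3LYP-D3(BJ)/def2-SVP and stay the same at both levels. From M06-2X/def2-TZVP to ωB97M-V/def2-TZVP this step's reaction energy goes from -63.2 kcal/mol to -64.8 kcal/mol; that is a shift of -1.6 kcal/mol. Among the 51 steps counted for this class, the same change of level shifts the reaction energy by -1.4 kcal/mol in the median, by -1.8 kcal/mol to -1.0 kcal/mol in eight of ten; among those counted, this step lies inside that span. For a further step of this class, the class's rule gives its reaction energy at ωB97M-V/def2-TZVP as the one at M06-2X/def2-TZVP less 1.4 kcal/mol, usually to within 0.4 kcal/mol (how far the span above reaches from its median); the margin tells how well the one level can stand in for the other in this class, not how accurate either is. Applied to this step, the rule turns -63.2 kcal/mol into -64.6 kcal/mol (less 1.4 kcal/mol), where ωB97M-V/def2-TZVP gives -64.8 kcal/mol, a gap of 0.2 kcal/mol, inside the margin.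

How often such an estimate holds was counted on some computed cases of the class; for further cases it may hold less often.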